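`C[C:7]([CH3:1])=[CH:6][N-:3][N+:2]#[C:9]c1ccc(Cl)cc1`

How high is the climb for carrying one methyl hydrogen, H1, from C1 across to C9? The step as drawn: `C[C:7]([CH3:1])=[CH:6][N-:3][N+:2]#[C:9]c1ccc(Cl)cc1>>C[C:7](=[CH2:1])/[CH:6]=[N:3]\[N:2]=[CH:9]\c1ccc(Cl)cc1`. As drawn, from left to right, this step is a [1,6] shift of hydrogen from a methyl group, cis to the dipole on the far carbon of the vinyl group, to the nitrile carbon of an N-vinyl nitrile imine, giving an azine. This shift is one of two rival steps of this nitrile imine, and this calculation does not show it to beat the other, ring closure to a 4H-pyrazole.

Reading the left side atom by atom: C1 is a methyl carbon on C7, which also bears a second methyl group. C7 is double-bonded to C6, and C6 carries N3 with its formal minus charge. N3 is joined to N2 with its formal plus charge, N2 is triple-bonded to C9, and C9 bears the chlorophenyl ring. Only H1 changes partner: H1-C9 forms and H1-C1 breaks. The chain between them is redrawn as well. C1-C7 rises to a double bond, C7-C6 drops to a single bond, C6-N3 rises to a double bond, and N2-C9 is drawn triple on the left and double on the right.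

So, at the saddle point, where is H1 between its two carbons? The optimised structure has 1.38 Å for H1-C9 and 1.34 Å for H1-C1 at the transition state. For scale, the ends of the path have H1-C1 at 1.11 Å at the reactant end of the path and H1-C9 at 1.10 Å at the product end of the path.

How far has each bond come, and does one run ahead of the other? The charges are IAO charges and the bond orders are of Wiberg's kind, in the IAO basis, at B3LYP-D3(BJ)/def2-SVP. H1-C1 has made 48% of its change in bond order at the transition state, and H1-C9 has made 46% of its change in bond order. H1-C1 and H1-C9 are about equally far along at the transition state.

What about the chain? The saddle point carries a C1-C7 bond order of 1.27 at the transition state and a C7-C6 bond order of 1.49.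

What charge does H1 carry on the way? The calculation puts 0.13 e on H1 at the reactant end of the path and 0.12 e on H1 at the transition state.

Where does this point lie on the path? The saddle point is central, and along the path the bonds change in one stage.

Now the height. Here the level is ωB97M-V/def2-TZVP//B3LYP-D3(BJ)/def2-SVP in the gas phase, energies are told in electronic energy and a barrier is measured from the reactant at its lowest located minimum, save where something else is named. In the calculation, level after level on the same structures (the saddle point and the minima on both sides, from B3LYP-D3(BJ)/def2-SVP), the barrier in electronic energy above the reactant at its lowest located minimum in the gas phase reads 21.1 kcal/mol at B3LYP-D3(BJ)/def2-SVP, 23.3 kcal/mol at M06-2X/6-31G(d), 20.5 kcal/mol at PBE0-D3(BJ)/def2-TZVP, 22.4 kcal/mol at ωB97X-D/def2-TZVP and 21.7 kcal/mol at ωB97M-V/def2-TZVP.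

Does the medium move it? Computed, going from the gas phase to the SMD (solvation model based on density) continuum model of acetonitrile at B3LYP-D3(BJ)/def2-SVP, in electronic energy, moves the barrier, counted from the reactant at its lowest located minimum, by 0.0 kcal/mol: the two values count as about the same.

Where does the step end? It comes out at a reaction energy of -30.7 kcal/mol in electronic energy between the reactant and the product, each at its lowest located minimum at ωB97M-V/def2-TZVP//B3LYP-D3(BJ)/def2-SVP in the gas phase.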